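`C/[C:7](O)=[C:5](\N)C[CH:9]=[O:8]`

Which bonds have to be made and broken among C5, C7, O8 and C9? You can read them off the drawn reaction: `C/[C:7](O)=[C:5](\N)C[CH:9]=[O:8]>>C[C@@:7]1(O)[O:8][C@@H:9]2C[C@@:5]21N`. The bonds that change in this step: a carbon-carbon bond forms, a carbon-oxygen bond forms, a carbon-carbon double bond becomes a single bond and a carbon-oxygen double bond becomes a single bond; the members of its class, steps that start from one molecule, drawn from a public data set and recomputed here, share this pattern. In the steps of one class the same bonds change and the same ones share an atom; the members have at most 9 non-hydrogen atoms.

What is the reactant? It is one open chain of five carbons. C7 bears a methyl group and a hydroxyl group, and it is double-bonded to C5. C5 bears an amino group and a methylene group, and that methylene links it to C9, the carbon of an aldehyde group whose oxygen is O8. Now, which atoms join up? C5-C9 forms, between the two carbons on either side of the methylene. C7-O8 forms, between the aldehyde oxygen and the carbon bearing the hydroxyl group. C7-C5 drops to a single bond, and C9-O8 drops to a single bond. At the saddle point the reacting atoms form a ring of four atoms. And what is new in the product? You now have two rings that share C5-C9: a three-membered ring of C5, C9 and the methylene carbon, and a four-membered ring of C5, C7, O8 and C9. C7 now bears two oxygens, O8 and that of its hydroxyl group.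

Geometries from B3LYP-D3(BJ)/def2-SVP; on them electronic energies in the gas phase, barriers from the minimum at the reactant end of the path. 61.5 kcal/mol at M06-2X/def2-TZVP, 60.4 kcal/mol at ωB97M-V/def2-TZVP: this step's barrier moves by -1.1 kcal/mol between the two. Among the 118 steps of its class computed alike the median move is -1.8 kcal/mol; between -2.7 kcal/mol and -0.7 kcal/mol lie eight of ten: this step lies inside that span. For a next step of this class computed alike, add the class's median to its barrier at M06-2X/def2-TZVP and allow 1.1 kcal/mol either way for the barrier at ωB97M-V/def2-TZVP: it held in eight of ten or more of these steps. If nothing is added, this step's barrier at M06-2X/def2-TZVP is 1.1 kcal/mol off the one at ωB97M-V/def2-TZVP; the sum with the median, 59.7 kcal/mol, is 0.7 kcal/mol off, within the allowance. This step is one of the 118 steps counted.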